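On seeing the two structures, the forecaster thought of a dipolar cycloaddition in which an azide would add across a carbon-carbon double bond in a single kinetic step. The drawn structures give the frame for that thought. Partner A is `C[N:9]=[N+:1]=[N-:8]`, which bears N1, N8 and N9, and partner B is `[CH2:5]=[C:4](CO)C(=O)OC`, which bears C4 and C5. In partner A the nitrogen N9 bears the methyl group, N1 is the middle nitrogen with the formal positive charge, and N8 is the terminal nitrogen with the formal negative charge. In partner B the carbon C4 bears the ester group and the hydroxymethyl group, while C5 is a methylene end. In the product, `COC(=O)[C@:4]1(CO)[CH2:5][N:8]=[N:1][N:9]1C`, N9-C4 and N8-C5 are new bonds, and C4-C5 and N1-N9 drop to single bonds. The product ring counts five members as drawn.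

The forecaster reasoned that the ester group would make the alkene electron-poor and C5 its electrophilic site. It mistook N8 for the nucleophilic end of the azide, which is in fact the substituted nitrogen N9, and so reasoned that N8-C5 should be the more developed contact at the saddle point. The forecaster argued that N9-C4 would join the methyl-bearing nitrogen to a carbon on its way to becoming quaternary, so that this contact should stay considerably longer than the other. For the barrier, the forecaster assumed a moderately activated addition. It reasoned that counting from the pair of bound partners would add their binding energy to the intrinsic cost, and that the extra substituent on C4 would add somewhat to it as well. The forecaster pictured an azide only partly bent and an alkene only partly pyramidalized, so that the saddle point should lie midway along the path.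

In the optimised saddle point the reacting atoms form a ring of five atoms, with the ester carbonyl group s-trans to the reacting C4-C5 double bond, and the structure has a single imaginary frequency of 387i cm-1. The contact at the substituted carbon comes out as N9-C4 at 2.18 Å at the transition state. The forecast of 2.42 Å for N9-C4 is 0.24 Å longer than the calculated value. At the methylene end, the geometry has N8-C5 at 2.02 Å. For this second contact, the forecast of 2.17 Å for N8-C5 is 0.15 Å longer than the calculated value and counts as a hit. At the far end of the path, the ring holds N9-C4 at 1.47 Å at the product end of the path and N8-C5 at 1.48 Å.

The height of the saddle point is the next question, and a convention is needed for it: energies are given in electronic energy at ωB97M-V/def2-TZVP//B3LYP-D3(BJ)/def2-SVP in the gas phase, unless something else is named, and a barrier is counted from the complex of the two partners. Splitting the energy between the two molecules, the calculation finds that the 22.4 kcal/mol of electronic energy to distort partner A, the 8.2 kcal/mol of electronic energy to distort partner B and the electronic interaction energy of -22.5 kcal/mol between them add up to the barrier of 8.1 kcal/mol in electronic energy above the separated molecules at B3LYP-D3(BJ)/def2-SVP in the gas phase. From the bound pair, the climb is a barrier in electronic energy above the complex of the two partners at ωB97M-V/def2-TZVP//B3LYP-D3(BJ)/def2-SVP in the gas phase that comes to 22.7 kcal/mol. As to that height, the blind forecast of 23.0 kcal/mol for the barrier in electronic energy above the complex of the two partners at ωB97M-V/def2-TZVP//B3LYP-D3(BJ)/def2-SVP in the gas phase lies 0.3 kcal/mol over the calculated value and counts as a hit. The ring closure ends with a -23.2 kcal/mol reaction energy in electronic energy between the minima at the two ends of the path at ωB97M-V/def2-TZVP//B3LYP-D3(BJ)/def2-SVP in the gas phase.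

What remains is the place of the saddle point between the two ends, which bond orders can gauge; the bond orders are of Wiberg's kind, in the IAO basis and the charges are IAO charges, at B3LYP-D3(BJ)/def2-SVP. By this gauge, N9-C4 has covered 31% of the way to its product bond order at the transition state, and N8-C5 has covered 43% of the way to its product bond order. On average the two forming bonds stand at 37% of their change in bond order. On the position along the path, the blind forecast that the transition state would be central does not hold: this is an early transition state.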